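The reactant `C[NH:5][CH2:2][N:8](C)[CH3:6]` is a chain in which one methylene carbon, C2, sits between two nitrogen atoms. N5 carries a hydrogen and a methyl group. N8 carries two methyl groups, and one of these is C6. The products are `C=NC` and `CNC`.

Which bonds must change to get there? C6-N8 breaks and C6-N5 forms, so a methyl group moves from one nitrogen atom to the other. C2-N5 breaks, which cuts the chain in two. C2-N8 rises to a double bond. The reacting atoms C6, N8, C2 and N5 form a ring of four atoms at the transition state.

What would one expect from the structures alone? The forecaster reasoned that a migrating methyl group wants its two partners in a line. It reasoned that the two nitrogen atoms stand only one carbon apart, so that N5 would have to reach C6 from the side. The forecaster thought that the lone pair on N8 could help by pushing toward C2, but it expected the four-atom geometry to decide the cost of the climb. Within the methyl shift, C6-N8 was expected to lengthen before C6-N5 is made, because the forecaster thought that the growing double bond at N8 would push the methyl group off. The transition state should sit midway, in the forecaster's view. The forecaster pictured the cut in the backbone running ahead of the end of the methyl shift, so it expected two recognisable stages through the single transition state.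

Two conventions are needed for following the path. For the energies, the level is B3LYP-D3(BJ)/def2-SVP in the gas phase and the energies are given in electronic energy, unless something else is named; a barrier is counted from the minimum at the reactant end of the path. For the bonds, by bond order is meant the Wiberg bond order in the IAO basis, by charge the IAO charge.

Where do the atoms of the ring stand at the start of the stretch? The calculation finds that 1% into the stretch of the path in which the bonds change, the electronic energy at B3LYP-D3(BJ)/def2-SVP in the gas phase stands at 51.2 kcal/mol above the minimum at the reactant end of the path; C6-N5 is 2.36 Å long (bond order 0.05), C6-N8 is 1.86 Å long (0.89), C2-N5 is 1.43 Å long (1.03).

How high is the top of the path? The computed profile has an 87.3 kcal/mol barrier in electronic energy above the minimum at the reactant end of the path at B3LYP-D3(BJ)/def2-SVP in the gas phase. Single-point energies on the same geometries give a 90.8 kcal/mol barrier in electronic energy above the minimum at the reactant end of the path at ωB97M-V/def2-TZVP//B3LYP-D3(BJ)/def2-SVP in the gas phase. On the height, the blind forecast of 58.0 kcal/mol for the barrier in electronic energy above the minimum at the reactant end of the path at B3LYP-D3(BJ)/def2-SVP in the gas phase lies 29.3 kcal/mol under the calculated value.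

Where on the stretch is that top? The transition state lies at 32% of the stretch of the path in which the bonds change. As to its position, the blind forecast that the transition state would be central does not hold: judged by how far the bond changes have come, the transition state is early.

How do the two bonds to the methyl carbon compare with each other? C6-N8 reaches half of its change at 28% of the stretch of the path in which the bonds change, and C6-N5 reaches half of its change at 34% of that stretch. The blind forecast that C6-N8 would change before C6-N5 along the path has the numbers leaning in its favour: they put C6-N8 ahead, though not by enough on every measure for a firm call.

And the cut in the backbone? C2-N5 reaches half of its change at 70% of the stretch of the path in which the bonds change. In the sequence of the bond changes, along the path C2-N5 lags behind C6-N5, and along the path C2-N5 lags behind C6-N8. The blind forecast that the cut in the backbone would run ahead of the end of the methyl shift does not hold.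

Does the path divide into parts? The blind forecast that the path would run in two stages does not hold: along the path the bonds change in one stage.

What remains to look at is the product end, where the methyl group sits on N5 and the two fragments part at C2. There, 100% into the stretch of the path in which the bonds change, the electronic energy at B3LYP-D3(BJ)/def2-SVP in the gas phase stands at 28.1 kcal/mol above the minimum at the reactant end of the path; C6-N5 is 1.44 Å long (bond order 1.03), C6-N8 is 2.99 Å long (0.00), C2-N5 is 2.19 Å long (0.16).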